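The rings first: a pyrrole fused to a pyrimidine along a shared edge, a piperidine in the middle, and a thiophene at the far end, with the three units joined through single links. The molecule is `C[N:7](c1ncnc2[nH]ccc12)[C@H:2]1[CH2:6][N:5]([C:10](c2ccsc2)=[O:1])[CH2:4][CH2:9][C@@H:8]1[CH3:3]`. The fused pair reaches the piperidine through N7, an amine nitrogen that also carries a methyl group and is bonded to ring carbon C2. The thiophene reaches it through carbonyl carbon C10, which holds O1 and sits on ring nitrogen N5, making N5 an amide nitrogen with C4, C6 and C10 as its neighbours. C8, next to C2 in the ring, carries methyl C3.

No bond forms or breaks: this is a piperidine ring passing out of its chair. Walking the ring gives C9-C4, C4-N5, N5-C6, C6-C2, C2-C8, and C8-C9 closes it. C4, C6 and C9 are plain ring methylenes, while C2 and C8 are the stereocentres and hold the two side groups. The fused pair and the thiophene ride along on the outside of the folding ring. The origin of both geometries and energies is a neural network potential, OrbMol v2.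

The drawing fixes the wedges at C2 and C8 and leaves the ring's shape open, which gives me a list of questions. Where do the two side groups stand at the start? In the chair, N7 on C2 is equatorial and C3 on C8 is equatorial. What does the ring fold into? From the chair the ring goes over to a boat-like form. Does N5 stay pyramidal or open out along the way? The angle sum at N5 goes from about 355° in the chair to 358° in the transition state and to about 360° in the boat-like form. Does the amide link give way at the top of the path? The twist about N5-C10 (zero when flat) is about 5° at the saddle point. How deep is the ring's fold at each stage? In the chair the ring's puckering amplitude is 0.58 Å, at the saddle point 0.59 Å, in the boat-like form 0.74 Å.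

The potential imitates ωB97M-V with def2-TZVPD. That leaves the question of what the step costs. Gas-phase electronic energy is meant, measured from the first minimum, where nothing else is named. The path crosses a saddle point 10.1 kcal/mol above the start in electronic energy, and the same crossing carries a barrier of 10.4 kcal/mol in free energy at 298 K, Grimme's treatment of low modes. A single starting conformer underlies the barrier. The step ends 4.0 kcal/mol above its start in electronic energy, and in free energy at 298 K the end lies at 4.3 kcal/mol against the start. The boat-like form faces a barrier of 6.1 kcal/mol in electronic energy for the way back. The step stops before the inverted chair, which was not calculated.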